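`[CH2:5]=[O+:4][O-:2].N#Cc1ccc([CH:8]=[CH2:6])cc1>>N#Cc1ccc([C@H:8]2[O:2][O:4][CH2:5][CH2:6]2)cc1`

`[CH2:5]=[O+:4][O-:2].CN(C)C(=O)[CH:8]=[CH2:6]>>CN(C)C(=O)[C@H:8]1[O:2][O:4][CH2:5][CH2:6]1`

The two reactions shown share their class: either one, taken from left to right as drawn, is a 1,3-dipolar cycloaddition of a carbonyl oxide to an alkene.

Common to the 4-cyanophenyl member and the dimethylcarbamoyl member is the carbonyl oxide on the left-hand side: a chain of the methylene carbon C5, O4 and O2, with a formal positive charge on O4 and a formal negative charge on O2. Beside it stands an alkene with the double bond C6-C8, where C6 is a methylene end. The right-hand side of each reaction holds one molecule, a five-membered ring of C5, C6, C8, O2 and O4, and both formal charges are gone. This ring has two bonds that the left-hand side has not, C5-C6 and O2-C8. The double bonds C5-O4 and C6-C8 are gone; each drops to a single bond. The one group that is changed stands on C8: a 4-cyanophenyl group in the 4-cyanophenyl member, a dimethylcarbamoyl group in the dimethylcarbamoyl member. On the left-hand side it sits on the alkene carbon C8, on the right-hand side on the ring carbon C8, bonded to O2 and C6. On both sides, then, it sits on an atom whose bonds change.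

For both members the reaction energy is taken between the separate, relaxed molecules of the two sides, right-hand side less left-hand side; the four numbers rest on the structures optimised in the gas phase; lower means further towards the negative; at 1.0 kcal/mol or less apart, two reaction energies are too close to call; what is compared throughout is the electronic reaction energy at B3LYP-D3(BJ)/def2-SVP.

In the gas phase the 4-cyanophenyl member shows a reaction energy of -65.8 kcal/mol, the dimethylcarbamoyl member one of -68.8 kcal/mol; the difference comes to 3.0 kcal/mol, and the lower value belongs to the dimethylcarbamoyl member.

Taken in a conductor-like polarizable continuum model of acetonitrile, the reaction energy is -61.2 kcal/mol in the 4-cyanophenyl member's case and -62.7 kcal/mol in the dimethylcarbamoyl member's; the difference comes to 1.5 kcal/mol, and the lower value belongs to the dimethylcarbamoyl member.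

The difference, the dimethylcarbamoyl member's reaction energy less the 4-cyanophenyl member's, is what a formal exchange would cost or give: the dimethylcarbamoyl member's reaction forwards together with the 4-cyanophenyl member's backwards.

From the gas phase to the conductor-like model of acetonitrile, +4.6 kcal/mol is the shift of the 4-cyanophenyl member's reaction energy and +6.1 kcal/mol that of the dimethylcarbamoyl member's; the difference between the two changes by 1.5 kcal/mol, from -3.0 kcal/mol to -1.5 kcal/mol.

The count for this class covers 196 pairs built from 175 reactions: the median shift of a reaction energy is 4.6 kcal/mol in size, the median change of a difference 0.6 kcal/mol; eight in ten differences change by 1.1 kcal/mol or less; for the 136 pairs that can be ranked in the gas phase, the ranking in the conductor-like model of acetonitrile is the same in 127, reversed in none and too close to call in 9; this pair is part of that count.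

In the case of one more pair from this class, carry the difference in the gas phase over unchanged; eight times out of ten the difference in the conductor-like model of acetonitrile lies within 1.1 kcal/mol of that; in 127 of the 136 ranked pairs the lower member stays the same; single reaction energies are shifted at least twice as much, 4.6 kcal/mol against 0.6 kcal/mol in the median; agreement between the two settings is counted; the accuracy of the continuum model is a separate matter.

The rule, applied to this pair, misses by 1.5 kcal/mol, outside the 1.1 kcal/mol allowed; the dimethylcarbamoyl member stays the lower member, in the gas phase and in the conductor-like model of acetonitrile.

How often such an estimate holds was counted on some computed cases of the class; for further cases it may hold less often.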